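Notes to self on this elimination. What the forecaster could see: the structures, the bonds that change, the level, the medium and what was being asked. What it could not see: any number from the calculation, whether a length, an energy or a bond order.

The step as drawn is `C[C:6](=[O:8])[O:4][CH2:2][CH2:1]F>>C[C:6]([OH:8])=[O:4].F[CH:1]=[CH2:2]`. The step drawn here, read from left to right, is an ester pyrolysis (syn elimination of an acid from a carboxylic or carbonic ester).

Reading the left side: C1 carries the fluorine and H1, C2 carries the ester oxygen O4, and O4 is joined to the carbon C6. C6 also carries a methyl group and is double-bonded to O8. C1 and C2 are joined by a single bond. The right side holds two molecules, the acid `C[C:6](=[O:4])[OH:8]` and the alkene `[CH2:2]=[CH:1]F`. Three drawn changes connect the two sides: H1-O8 forms, H1-C1 breaks and C2-O4 breaks. Alongside these, C1-C2 rises to a double bond, O4-C6 rises to a double bond and C6-O8 drops to a single bond. At the transition state the reacting atoms form a ring of six atoms: H1, O8, C6, O4, C2 and C1.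

The forecaster reasoned from the fluorine on C1. It thought the fluorine would make H1 somewhat more acidic, and it expected this to help the transfer of H1 to O8. The forecaster judged that the net effect on the barrier would be a small lowering against the same ester without fluorine. The forecaster pictured H1 roughly midway between C1 and O8 at the transition state. The forecaster reasoned that the acidifying fluorine should carry the hydrogen transfer slightly further along. The forecaster assumed a step between thermoneutral and mildly endothermic, and it concluded that the transition state would sit centrally between reactant and products.

Now the optimised saddle point, beginning with the hydrogen in transit. On the carbon side, the ester has an H1-C1 distance of 1.10 Å at the reactant end of the path, and the saddle point has an H1-C1 distance of 1.35 Å at the transition state. The forecast of 1.38 Å for H1-C1 came out 0.03 Å too long, which counts as a hit.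

Then the oxygen side. The acid holds an H1-O8 distance of 0.98 Å at the product end of the path, and the saddle point holds an H1-O8 distance of 1.27 Å at the transition state. The forecast of 1.26 Å for H1-O8 came out 0.01 Å too short, which counts as a hit.

The carbon-oxygen bond that breaks has a C2-O4 distance of 1.43 Å at the reactant end of the path, and the saddle point has a C2-O4 distance of 1.97 Å at the transition state.

Next comes the mode that carries the path across the saddle point, with a single imaginary frequency of 1550i cm-1. Of the stretching of the three forming and breaking bonds in the imaginary mode, H1-C1 makes up 50%, and of the stretching of the three forming and breaking bonds in the imaginary mode, H1-O8 makes up 49%. Of the stretching of the three forming and breaking bonds in the imaginary mode, C2-O4 makes up 1%.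

How far has each bond come at that point? For the bookkeeping, bond orders are Wiberg bond orders in the IAO basis and charges are IAO charges, at B3LYP-D3(BJ)/def2-SVP. The three drawn changes stand at H1-C1 with a bond order of 0.43 at the transition state, H1-O8 with a bond order of 0.39 and C2-O4 with a bond order of 0.39. The bond order of H1-C1 at the transition state, 0.43, and that of C2-O4, 0.39, are about the same. Around the ring the calculation has C1-C2 with a bond order of 1.36 at the transition state, O4-C6 with a bond order of 1.46 and C6-O8 with a bond order of 1.40. The ester oxygen that parts from C2 carries O4 with a charge of -0.34 e at the reactant end of the path and then O4 with a charge of -0.45 e at the transition state.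

Progress, bond by bond: H1-C1 has covered 54% of the way to its product bond order, and H1-O8 has covered 49% of the way to its product bond order. C2-O4 has covered 59% of the way to its product bond order. At the transition state, C2-O4 and H1-C1 are about equally far along. The three forming and breaking bonds have made 54% of their change in bond order on average at the transition state, and the structure has a synchronicity of 0.95 at the transition state. The blind forecast that the transition state would be central holds: this is a central transition state. Along the path the bonds change in one stage.

That leaves the energies. The level is ωB97M-V/def2-TZVP//B3LYP-D3(BJ)/def2-SVP in the gas phase and the energies are given in electronic energy, unless something else is named; a barrier is counted from the minimum at the reactant end of the path. Between the two ends of the step sits a 12.2 kcal/mol reaction energy in electronic energy between the minima at the two ends of the path at ωB97M-V/def2-TZVP//B3LYP-D3(BJ)/def2-SVP in the gas phase. A word on the medium: going from the gas phase to the SMD (solvation model based on density) continuum model of acetonitrile at B3LYP-D3(BJ)/def2-SVP, in electronic energy, moves the barrier, counted from the reactant at its lowest located minimum, by 0.2 kcal/mol, which counts as about the same. The same check with the other solvent: going from the gas phase to the SMD (solvation model based on density) continuum model of toluene at B3LYP-D3(BJ)/def2-SVP, in electronic energy, moves the barrier, counted from the reactant at its lowest located minimum, by 0.2 kcal/mol, which counts as about the same.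

Last, the height of the saddle point itself, across the functionals and basis sets. The barrier in electronic energy above the minimum at the reactant end of the path in the gas phase, always with the saddle point and the minima on both sides as optimised at B3LYP-D3(BJ)/def2-SVP, comes to 51.9 kcal/mol at B3LYP-D3(BJ)/def2-SVP, 51.3 kcal/mol at B3LYP-D3(BJ)/def2-TZVP, 59.0 kcal/mol at M06-2X/6-311+G(d,p), 59.0 kcal/mol at M06-2X/def2-TZVP and 56.2 kcal/mol at ωB97M-V/def2-TZVP. The blind forecast of 46.0 kcal/mol for the barrier in electronic energy above the minimum at the reactant end of the path at ωB97M-V/def2-TZVP//B3LYP-D3(BJ)/def2-SVP in the gas phase came out 10.2 kcal/mol too low.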